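A: Here is compound P: `c12CN(CCc1[s:3][c:6](c2)[C:5](=[O:4])[N:2]1[CH2:1]COC[CH2:7]1)c1cc(c(cc1)Cl)-c1nc2c(n1C)cccc2`. Start at the methyl on the benzimidazole, pass through the ring carbon holding the chlorine-bearing benzene ring, and cross that benzene ring to the nitrogen of a ring fused onto a thiophene. Along the thiophene sits C6, next to the sulfur S3. C6 carries the carbonyl carbon C5 with its oxygen O4, and C5 is bonded to N2 of a morpholine.

B: Here is compound Q: `c1cc(ccc1NC(N1C[CH2:13][N:11]([C:8](=[O:10])[CH2:9]C2CCCCC2)[CH2:12][C@H]1C)=S)C(F)(F)F`. Start at the trifluoromethyl group on the benzene ring and go through the thiourea into a piperazine with a methyl on one ring carbon. The other ring nitrogen, N11, carries the carbonyl carbon C8 with its oxygen O10. C8 is also bonded to the methylene C9, which holds a cyclohexane.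

A: Each shows a turn around the bond from carbon to nitrogen in a tertiary amide.

B: At the axis both have a carbonyl carbon and a nitrogen inside a saturated ring, with two ring methylenes on that nitrogen. They part at the carbonyl carbon: C5 is bonded to the aromatic thiophene carbon C6, while C8 is bonded to the open-chain methylene C9. They part in the ring as well: C12 is bonded to the methyl-bearing carbon, and C13 to a plain methylene.

A: Behind both energies and geometries stands the neural network potential OrbMol v2.

B: Walk through the turn at the morpholine. The side of O4 of compound P is held by C1 before the turn and by C7 after the turn. The drawing makes C1 and C7 of compound P equivalent: the two ends differ only in how the rest is folded.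

A: How do the ring arms move?

B: Before the turn the torsion O4-C5-N2-C7 of compound P is about 150°, at the saddle point 61°, after the turn about 0°. At the saddle point the torsion O4-C5-N2-C1 of compound P comes to -61°; it is about 0° before the turn and about -145° after the turn. At the transition state both groups on N2 of compound P lean toward O4, one on each face of the carbonyl plane.

A: What happens along the axis?

B: C5-N2 of compound P is 1.37 Å before the turn, 1.44 Å in the transition state and 1.37 Å after the turn. The total of the bond angles around N2 of compound P moves from 354° through about 330° at the saddle to 353°. At the transition state C5-O4 of compound P comes to 1.21 Å; it is 1.22 Å before the turn and 1.22 Å after the turn.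

A: And on the thiophene side?

B: C5-C6 of compound P is 1.49 Å before the turn, 1.46 Å at the saddle point and 1.49 Å after the turn. At the transition state the twist about C6-C5 (zero when flat) of compound P comes to about 0°; it is about 45° before the turn and about 45° after the turn. The group joined through C6-C5 of compound P turns as well.

A: What does the path cost?

B: Counting starts at the starting form, in gas-phase electronic energy. That path carries a barrier of 8.9 kcal/mol for compound P. Each barrier comes from one starting conformer only. End minus start of compound P is 0.3 kcal/mol, too little to call one the lower. A single saddle point was located per molecule, and more may exist.

A: Now the piperazine amide. Before the turn C13 of compound Q stands on the side of O10, and after the turn C12 does. Before the turn C8-N11 of compound Q is 1.36 Å, at the saddle point 1.45 Å, after the turn 1.37 Å. The group joined through C8-C9 of compound Q turns as well.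

B: Its turn comes with a barrier of 16.9 kcal/mol for compound Q. The barrier of compound Q is 8.0 kcal/mol higher than that of compound P. End minus start of compound Q comes to 0.4 kcal/mol, and the two count as level. These molecules differ in more than the groups beside the axis.

A: What stands behind these numbers?

B: The potential approximates ωB97M-V with def2-TZVPD.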